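How does a nitro group on the end of butadiene change its ring closure with this fluorinated aldehyde?

Start with what sits where in the drawing: `O=[N+]([O-])/[CH:7]=[CH:5]/[CH:1]=[CH2:9].Fc1cccc(C[CH:2]=[O:4])c1>>O=[N+]([O-])[C@H:7]1[CH:5]=[CH:1][CH2:9][O:4][C@H:2]1Cc1cccc(F)c1`. The nitro group stands on C7, a terminal carbon of the four-carbon chain and an atom that gains a bond. The partner of C7 is C2, the aldehyde carbon, which carries a methylene group joined to the fluorophenyl ring. The other end of the chain, C9, is a bare methylene end, and its partner is the aldehyde oxygen O4. Two bonds form, C7-C2 and C9-O4, C5-C1 gains double-bond character, and C7-C5, C1-C9 and C2-O4 drop to single bonds, so a six-membered ring closes. In the hydrogen member, `[CH2:7]=[CH:5][CH:1]=[CH2:9]` takes the place of `[CH2:9]=[CH:1]/[CH:5]=[CH:7]/[N+](=O)[O-]`, and C7 has a hydrogen where the nitro group stood.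

The forecaster reasoned that the nitro group would pull density out of the whole conjugated chain. It reasoned that C9 would become strongly electrophilic, and that C7 would be the best site for negative charge. The forecaster expected charge to flow from O4 into the nitro diene, and that polarization should bring the barrier down. A cost should come at C7, which would give up conjugation on turning tetrahedral. The forecaster judged that such costs would eat part of the gain but not all of it. The forecaster expected the nitro member to have the lower barrier, and it guessed a figure for the gap.

Unless something else is named, an energy here is an electronic energy at ωB97M-V/def2-TZVP on geometries from B3LYP-D3(BJ)/def2-SVP in the gas phase and a barrier is counted from the separated molecules. The blind forecast that the nitro member would have the lower barrier holds: the barrier in electronic energy above the separated molecules at ωB97M-V/def2-TZVP//B3LYP-D3(BJ)/def2-SVP in the gas phase for the nitro member, 20.7 kcal/mol, is lower than that for the hydrogen member, 24.2 kcal/mol. On the size of the gap, the blind forecast of 3.0 kcal/mol for the gap by which the nitro member would lie below the other, both barriers taken in electronic energy above the separated molecules at ωB97M-V/def2-TZVP//B3LYP-D3(BJ)/def2-SVP in the gas phase, came out 0.5 kcal/mol too small, which counts as a hit. Stepping from the hydrogen member to the nitro member, the barrier in electronic energy above the separated molecules at ωB97M-V/def2-TZVP//B3LYP-D3(BJ)/def2-SVP in the gas phase of the nitro member lies 3.5 kcal/mol below that of the hydrogen member.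

Now to each member's transition state. The nitro group stands on C7. The next bond to ask about is C7-C2. C7-C2 at the transition state of the nitro member, 2.10 Å, is longer than that bond at the transition state of the hydrogen member, 2.03 Å. By bond order is meant the Wiberg bond order in the IAO basis, at B3LYP-D3(BJ)/def2-SVP. Turning to how far that bond has come, C7-C2 has covered 44% of the way to its product bond order at the transition state of the nitro member, and C7-C2 has covered 49% of the way to its product bond order at the transition state of the hydrogen member.

The other new bond is C9-O4, at the opposite end of the chain. C9-O4 at the transition state of the nitro member, 1.95 Å, is shorter than that bond at the transition state of the hydrogen member, 2.06 Å. For its bond order, the share of its change in bond order that C9-O4 has made at the transition state of the nitro member, 42%, is larger than that at the transition state of the hydrogen member, 35%. As to the position of the saddle point on the path, the transition state is central in both members.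

Then comes the end of the step. The nitro reaction closes with a reaction energy for the nitro member of -27.5 kcal/mol in electronic energy between the separate, relaxed molecules of the two sides at ωB97M-V/def2-TZVP//B3LYP-D3(BJ)/def2-SVP in the gas phase. The butadiene reaction closes with a reaction energy for the hydrogen member of -28.5 kcal/mol in electronic energy between the separate, relaxed molecules of the two sides at ωB97M-V/def2-TZVP//B3LYP-D3(BJ)/def2-SVP in the gas phase.

Does the barrier go along with the C9-O4 distance at the transition state in this pair?

In this pair the lower barrier in electronic energy above the separated molecules at ωB97M-V/def2-TZVP//B3LYP-D3(BJ)/def2-SVP in the gas phase goes with the shorter C9-O4 distance at the transition state.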